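`CO/[CH:7]=[CH:8]/[CH:2]=[CH2:1].C[C:5](c1ccccc1)=[S:9]`

Question: what are the molecules on each side of the step below, and which bonds between its labelled atoms are new or gone on the product side?

A methoxy group sits on C7, one terminal carbon of the diene `[CH2:1]=[CH:2]/[CH:8]=[CH:7]/OC`, and the other terminal carbon, C1, is a methylene end. C8 and C2 stand between these two ends, each carrying one hydrogen. The thiocarbonyl compound `C[C:5](=[S:9])c1ccccc1` carries a methyl group and a phenyl group on C5, the carbon of its carbon-sulfur double bond, and S9 is the sulfur of that bond.

The whole step, with its labels, is `CO/[CH:7]=[CH:8]/[CH:2]=[CH2:1].C[C:5](c1ccccc1)=[S:9]>>CO[C@H:7]1[CH:8]=[CH:2][CH2:1][C@:5](C)(c2ccccc2)[S:9]1`.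

As drawn, from left to right, this step is a hetero-Diels-Alder reaction of a diene with a thiocarbonyl compound.

The right-hand side holds one molecule, `CO[C@H:7]1[CH:8]=[CH:2][CH2:1][C@:5](C)(c2ccccc2)[S:9]1`, with a six-membered ring made up of S9, C7, C8, C2, C1 and C5. Two bonds form: C1-C5 forms between the methylene end and the thiocarbonyl carbon, and C7-S9 forms between the methoxy-bearing carbon and the sulfur. C5-S9 drops to a single bond. C1-C2 drops to a single bond, and so does C8-C7. C2-C8 rises to a double bond. C7 now bears both the methoxy oxygen and S9, and C5 bears S9 and C1 beside its methyl and phenyl groups. The product is drawn with a set configuration at both C7 and C5.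

A reaction energy here is the product side's energy less the reactant side's, taken between the separate, relaxed molecules of the two sides; the class is one in which two molecules become one; geometries, harmonic frequencies and energies are all computed at B3LYP-D3(BJ)/def2-SVP in the gas phase. This step's reaction energy is -29.2 kcal/mol in electronic energy and -25.5 kcal/mol with zero-point energy: a correction of +3.7 kcal/mol. The correction is a change in zero-point energy, the energy that every vibration keeps even at absolute zero: one molecule made from two has more vibrations than the two had together. Leaving the class aside and counting all 30,156 computed steps in which two molecules become one, none larger than 28 non-hydrogen atoms, +4.5 kcal/mol is the median correction, and from +3.4 kcal/mol to +5.6 kcal/mol lie four in five; where no class is known, the rule by the count of molecules serves: add 4.5 kcal/mol to the electronic reaction energy and keep a margin of 1.1 kcal/mol. That count is mostly of cycloadditions, though, and a whole class of any kind can lie outside its margin. Taken by itself, this class has 160 counted steps with a median correction of +3.9 kcal/mol, and +3.1 kcal/mol to +4.7 kcal/mol holds four in five; this step's own correction lies inside that range. The class's rule gives a further step's reaction energy with zero-point energy as its electronic reaction energy plus 3.9 kcal/mol, and its margin is 0.8 kcal/mol, that range's farthest reach from its median, which covers at least four in five of the counted steps; it is the correction's spread that the margin measures: how accurate the reaction energy is at this level is another matter. Worked on this step, the rule by the count of molecules gives -24.7 kcal/mol; the calculation has -25.5 kcal/mol; the two lie 0.8 kcal/mol apart, inside the count's margin of 1.1 kcal/mol. The class's rule, worked likewise: -29.2 kcal/mol plus 3.9 kcal/mol gives -25.3 kcal/mol, and that lies 0.2 kcal/mol from the computed -25.5 kcal/mol, inside the class's margin of 0.8 kcal/mol; the nearer estimate is the class's.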